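In the reaction `C[C:7](C#N)=[N+:2]=[N-:6].C1CC[C:1](=[S:9])C1>>C[C@@:7]1(C#N)[N:2]=[N:6][C:1]2(CCCC2)[S:9]1`, the diazo carbon C7 carries a methyl group and a cyano group, and the cyano group is joined to C7 through its own carbon atom. The thiocarbonyl carbon C1 stands in a five-membered ring of carbon atoms, and its two ring neighbours are methylene groups. Neither C7 nor C1 bears a hydrogen atom. As drawn, from left to right, this step is a 1,3-dipolar cycloaddition of a diazo compound to a thiocarbonyl group.

In the diazo compound, C7 is doubly bonded to N2, and N2 is doubly bonded to the terminal nitrogen N6. The formal positive charge stands on N2 and the formal negative charge on N6. In the partner, C1 is doubly bonded to the terminal sulfur atom S9, and neither atom carries a formal charge. The two ends of the unit C7, N2, N6 meet the two atoms of the thiocarbonyl group, and the pairing is fixed by the drawn product: the diazo carbon goes to sulfur, and the terminal nitrogen goes to the ring carbon. Two bonds form, C7-S9 and N6-C1. C7-N2 drops to a single bond, and S9-C1 drops to a single bond. N2-N6 is drawn as a double bond on both sides of the arrow. At the saddle point, the reacting atoms form a ring of five atoms.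

The product carries no formal charges and keeps every atom of the two reactants. Its new five-membered ring runs through C7, N2, N6, C1 and S9 and back to C7. C1 belongs to this ring and to the carbocycle, which makes it a spiro centre bearing N6, S9 and the two methylene groups. C7 now bears four different groups: the methyl group, the cyano group, N2 and S9. It is drawn with a defined configuration. S9 stands between two carbon atoms, and each of the two nitrogen atoms is bonded to one carbon atom. The methyl group and the cyano group remain on C7, and the cyano group is drawn unchanged.

A bond's progress is the share made of its change in Wiberg bond order from end to end of the path; the energies, electronic, in the gas phase, at B3LYP-D3(BJ)/def2-SVP, count from the complex of the two partners. 14.6 kcal/mol up to the saddle point, -15.6 kcal/mol from end to end of the path. The saddle point has C7-S9 at 2.46 Å (bond order 0.32) and N6-C1 at 2.17 Å (bond order 0.34). The 49 steps of its class, computed alike, have a median of 31% for how far the two forming bonds have come at the saddle point, and eight of ten lie between 27% and 37%; here it is 34% on the mean: this step lies inside that span. Of these steps the half with a reaction energy of -23.1 kcal/mol or under has its saddle points at a median of 28%, the other half at 36%: in this class the bonds have come less far at the saddle points of the more downhill steps; this step is of the less downhill half. Its class beside two others computed alike, in the order of their median reaction energies; each gives that median and the median of how far the bonds have come at the saddle points: 84 steps of the kind a gas-phase insertion of a singlet carbene into the O-H bond of a single alcohol molecule: -62.1 kcal/mol, 50%; this step's own class, 49 steps: -23.1 kcal/mol, 31%; 81 steps of the kind a four-centre beta-elimination of a 2-substituted ethylsilane: -6.6 kcal/mol, 54%. Eight of ten or more of the steps of this step's class keep within 6 points of its median; allow for as much on a next step of the class; less far the more downhill that next step is. On the same geometries the more reliable ωB97M-V/def2-TZVP gives this step a reaction energy of -24.6 kcal/mol. At ωB97M-V/def2-TZVP the median reaction energy for this step's class would be about -31 kcal/mol in place of -23.1 kcal/mol.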